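How high is the barrier when ammonia borane meets this imine, and what can I carry over to a next step of the same kind?

Let us read the groups on the reacting atoms off the structures as drawn, `[BH3-:3][NH3+:4].N#CC/[N:1]=[CH:7]/c1ccccc1>>[BH2:3][NH2:4].N#CC[NH:1][CH2:7]c1ccccc1`. As drawn, from left to right, this step is a transfer of two hydrogens from an amine borane to an imine.

Take the imine, `N#CC/[N:1]=[CH:7]/c1ccccc1`. Its nitrogen, N1, and its carbon, C7, are joined by a double bond. N1 bears a cyanomethyl group, whose methylene carbon stands between N1 and the cyano group. C7 bears a phenyl ring and one hydrogen.

Now the other molecule, `[BH3-:3][NH3+:4]`. N4 and B3 are joined by a single bond. N4 carries three hydrogens and a formal positive charge, and B3 carries three hydrogens and a formal negative charge. H4 is one of the hydrogens on N4, and H3 is one of the hydrogens on B3. The remaining hydrogens on these two atoms stay where they are, and the phenyl ring, the methylene carbon and the cyano group keep all their bonds.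

Two bonds break: H4-N4 on the nitrogen of the amine borane and B3-H3 on its boron. Two bonds form: H4-N1 and H3-C7. The hydrogen taken from nitrogen therefore ends up on nitrogen, and the hydrogen taken from boron ends up on carbon. C7-N1 drops to a single bond.

The imine has become the amine `N#CC[NH:1][CH2:7]c1ccccc1`, in which N1 bears a hydrogen and C7 bears two. The amine borane has become `[BH2:3][NH2:4]`, with two hydrogens on B3, two on N4, and formal charges on neither atom.

Barriers from the separated molecules, in electronic energy, in the gas phase, on geometries optimised at B3LYP-D3(BJ)/def2-SVP. At B3LYP-D3(BJ)/def2-SVP this step's barrier is 4.4 kcal/mol, at B3LYP-D3(BJ)/def2-TZVP 9.2 kcal/mol: a move by +4.8 kcal/mol. Among the 44 steps of its class computed alike the median move is +4.4 kcal/mol; between +4.1 kcal/mol and +5.1 kcal/mol lie eight of ten: this step lies inside that span. For a next step of this class computed alike: add the class's median to the barrier at B3LYP-D3(BJ)/def2-SVP and allow for 0.7 kcal/mol: so near the sum came to the barrier at B3LYP-D3(BJ)/def2-TZVP in eight of ten or more of these steps. Held against this step: the sum, 8.8 kcal/mol, lies 0.4 kcal/mol from the barrier at B3LYP-D3(BJ)/def2-TZVP, 9.2 kcal/mol: inside the allowance.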